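`O=[C:6]1[O:5][C@@H:3]2[CH:1]=[CH:4][C@@:11]1(F)[CH:7]=[C:9]2C(F)F`

Two bonds have to break here, C11-C6 and C3-O5: `O=[C:6]1[O:5][C@@H:3]2[CH:1]=[CH:4][C@@:11]1(F)[CH:7]=[C:9]2C(F)F>>O=[C:6]=[O:5].FC(F)[c:9]1[cH:3][cH:1][cH:4][c:11](F)[cH:7]1`. As drawn, from left to right, this step is a retro-Diels-Alder loss of carbon dioxide from the bicyclic adduct of a 2-pyrone and an alkyne. Bonds to make: none between atoms that start apart, and what's new on the right is multiple-bond character between atoms already joined. Left side, one molecule: a bridged lactone with bridgeheads C3 and C11. Three two-atom bridges run between them: the C4-C1 double bond, the C7-C9 double bond, and the lactone link O5-C6. Any two bridges plus the bridgeheads close a six-membered ring. C6 is the carbonyl carbon, bonded to O5 and C11. C3 carries a hydrogen and O5. C11 carries a fluorine and has no hydrogen. C9 carries the difluoromethyl group. Both bridgeheads are drawn as stereocentres on the left, and neither is one on the right. Right side, two molecules. One is carbon dioxide, made of C6, O5 and the carbonyl oxygen, and there O5-C6 rises to a double bond. The other is a benzene ring built from the six remaining ring carbons. C1-C3, C3-C9, C11-C4 and C11-C7 gain double-bond character, while C4-C1 and C7-C9 go from drawn double bonds to benzene ring bonds. In that ring C7 stands between C11 and C9, so the fluorine and the difluoromethyl group are meta. All energies are electronic energies in the gas phase; the geometries come from B3LYP-D3(BJ)/def2-SVP and stay the same at both levels; a reaction energy is the difference between the separate, relaxed molecules of the two sides. This step's reaction energy reads -52.2 kcal/mol at B3LYP-D3(BJ)/def2-SVP and -47.7 kcal/mol at ωB97M-V/def2-TZVP; that is a shift of +4.5 kcal/mol. Within the class, over 367 counted steps, the shift has a median of +3.6 kcal/mol, eight of ten from +3.0 kcal/mol to +4.4 kcal/mol; this step, one of those counted, lies over that span. For a further step in this class, add 3.6 kcal/mol to its reaction energy at B3LYP-D3(BJ)/def2-SVP to estimate the one at ωB97M-V/def2-TZVP, with a margin of 0.8 kcal/mol, as far as that span reaches from the median; the margin is on the shift between the two levels alone, not on how accurate either level is. Worked on this step, -52.2 kcal/mol plus 3.6 kcal/mol makes -48.6 kcal/mol; the calculation at ωB97M-V/def2-TZVP has -47.7 kcal/mol, 0.9 kcal/mol away, outside the margin.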